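Two bonds have to form in `C[C:9]#[N+:1][S-:7].FC(F)(F)Oc1cccc([CH:2]=[O:8])c1>>C[C:9]1=[N:1][S:7][O:8][C@@H:2]1c1cccc(OC(F)(F)F)c1`: C9-C2 and S7-O8. No bond has to break outright. Names for later: partner A is `C[C:9]#[N+:1][S-:7]`, which bears N1, S7 and C9, and partner B is `[O:8]=[CH:2]c1cccc(OC(F)(F)F)c1`, which bears C2 and O8. The step drawn here, read from left to right, is a 1,3-dipolar cycloaddition of a nitrile sulfide to a carbonyl group. This way round is computed here as a rival to the other one; whether partners of these two kinds take it in an experiment is not said here.

Now the drawing, atom by atom. In partner A, N1 carries the formal plus charge and S7 the formal minus, and C9 bears a methyl group. In partner B, C2 bears a hydrogen and a benzene ring, and that ring has a trifluoromethoxy group meta to C2. S7 has to reach O8 and C9 has to reach C2, so the partners join at both ends and a ring closes. The product holds a five-membered ring. Its path around runs C9, N1, S7, O8, C2. C2-O8 drops to a single bond. C9-N1 is drawn triple in partner A and double in the product.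

Open points for these notes: how long are the new bonds at the saddle point, how far has each come, which partner gives up charge, how high is the climb, and where does the step end?

Lengths come straight from the optimised structure, which has C9-C2 at 1.96 Å and S7-O8 at 2.38 Å at the transition state. The finished ring has a C9-C2 distance of 1.54 Å at the product end of the path and an S7-O8 distance of 1.73 Å.

How far has each bond come? By bond order is meant the Wiberg bond order in the IAO basis, by charge the IAO charge, at B3LYP-D3(BJ)/def2-SVP. The bond order of C9-C2 at the transition state, 0.46, is larger than that of S7-O8, 0.31. In terms of progress, C9-C2 has made 48% of its change in bond order at the transition state, and S7-O8 has made 38% of its change in bond order. On average the two forming bonds stand at 43% of their change in bond order, with a synchronicity of 0.88 at the transition state. The two old bonds stand at a C9-N1 bond order of 2.02 at the transition state and a C2-O8 bond order of 1.47. The transition state is central, and the path has a single stage.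

Which partner gives electrons? Partner A has given up 0.26 e of charge at the transition state, and partner B has taken up 0.26 e of charge at the transition state. At the sulfur end, the path runs from a charge of -0.14 e on S7 at the reactant end of the path to a charge of 0.26 e on S7 at the transition state. At the oxygen end, it runs from a charge of -0.37 e on O8 at the reactant end of the path to a charge of -0.45 e on O8 at the transition state.

How high is the climb? Barriers are counted from the complex of the two partners; unless something else is named they are given in electronic energy, in the gas phase, at ωB97X-D/def2-SVP//B3LYP-D3(BJ)/def2-SVP. The calculation gives a barrier in electronic energy above the complex of the two partners at ωB97X-D/def2-SVP//B3LYP-D3(BJ)/def2-SVP in the gas phase that comes to 23.8 kcal/mol.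

And where does the step end? Its balance is a reaction energy in electronic energy between the minima at the two ends of the path at ωB97X-D/def2-SVP//B3LYP-D3(BJ)/def2-SVP in the gas phase that comes to -8.3 kcal/mol. With the geometries unchanged, a better level, ωB97M-V/def2-TZVP, gives this step a reaction energy of -16.2 kcal/mol.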